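Look at what sits on the reacting atoms before you think about any energy. Here is the molecule with the ring: `COc1ccc(/[CH:5]=[N+:1](/C)[O-:2])cc1`. C5 carries a para-methoxyphenyl ring and one hydrogen, and it is double-bonded to N1. N1 holds a methyl group and O2, with a formal plus charge on N1 and a formal minus charge on O2. So the two ends of this three-atom unit are C5 and O2, and the methyl group stays on the atom between them.

Now the partner: `FC(F)[C:9]#[CH:8]`. This is a terminal alkyne. C9 carries the difluoromethyl group, and C8 carries a single hydrogen.

Which bonds have to form? C5 and O2 each need an alkyne carbon, and you can pair them in two ways. The first way is drawn here: `COc1ccc(/[CH:5]=[N+:1](/C)[O-:2])cc1.FC(F)[C:9]#[CH:8]>>COc1ccc([C@H:5]2[N:1](C)[O:2][CH:8]=[C:9]2C(F)F)cc1`. C5-C9 forms and O2-C8 forms, and we call this the substituted carbon at carbon path, after the atom that meets C9. The second way is this one: `COc1ccc(/[CH:5]=[N+:1](/C)[O-:2])cc1.FC(F)[C:9]#[CH:8]>>COc1ccc([C@H:5]2[N:1](C)[O:2][C:9](C(F)F)=[CH:8]2)cc1`. Now C5-C8 forms and O2-C9 forms, and this is the substituted carbon at oxygen path. Either way a five-membered ring closes, made of C5, N1, O2 and the two alkyne carbons. C5-N1 drops to a single bond, and the triple bond of the alkyne is drawn as a double bond in the ring. The two products differ in where the difluoromethyl group stands: beside C5 in one, beside O2 in the other.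

What would you say from the drawings alone? A blind forecaster reasoned that the substituted carbon at carbon path would put the aryl ring and the difluoromethyl group on adjacent atoms of the ring. The forecaster argued that the other path would set these two groups across the ring from each other. The forecaster thought that the difluoromethyl group would polarize the alkyne only mildly. The forecaster judged that the electronic preference would pull the other way and cancel only part of the penalty for adjacent groups. The forecaster expected that the substituted carbon at oxygen path would have the lower barrier, and it guessed a size for the gap as well.

Unless something else is named, an energy here is an electronic energy at ωB97M-V/def2-TZVP on geometries from B3LYP-D3(BJ)/def2-SVP in the gas phase and a barrier is counted from the separated molecules. For the order of the two barriers, the blind forecast that the substituted carbon at oxygen path would have the lower barrier does not hold: the barrier in electronic energy above the separated molecules at ωB97M-V/def2-TZVP//B3LYP-D3(BJ)/def2-SVP in the gas phase on the substituted carbon at carbon path, 10.3 kcal/mol, is lower than that on the substituted carbon at oxygen path, 11.8 kcal/mol. The blind forecast of 1.5 kcal/mol for the gap by which the substituted carbon at oxygen path would lie below the other, both barriers taken in electronic energy above the separated molecules at ωB97M-V/def2-TZVP//B3LYP-D3(BJ)/def2-SVP in the gas phase, came out 3.0 kcal/mol too large. Set side by side, the barrier in electronic energy above the separated molecules at ωB97M-V/def2-TZVP//B3LYP-D3(BJ)/def2-SVP in the gas phase of the substituted carbon at carbon path lies 1.5 kcal/mol below that of the substituted carbon at oxygen path. The substituted carbon at carbon path is favoured over the substituted carbon at oxygen path, of the paths computed.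

Now follow each path to its saddle point. Bond orders are Wiberg bond orders in the IAO basis and charges are IAO charges, at B3LYP-D3(BJ)/def2-SVP. At each transition state the reacting atoms form a ring of five atoms. How far along the path does that saddle point come? The transition state is early in both paths. And the two new bonds of the substituted carbon at carbon path? O2-C8 and C5-C9 are about equally far along at the transition state of the substituted carbon at carbon path. The two paths are about the same in the mean share of their change in bond order that the two forming bonds have made, the charge on C5, the charge on O2 and the synchronicity, all at the transition state.

Where, then, do the two saddle points part? Look at the alkyne carbons. One saddle point has -0.16 e on C9 at the transition state of the substituted carbon at carbon path and -0.11 e on C8. The rival saddle point has -0.23 e on C8 at the transition state of the substituted carbon at oxygen path and -0.02 e on C9.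

What about the two ends of the paths, the rings themselves? The reaction energy in electronic energy between the separate, relaxed molecules of the two sides at ωB97M-V/def2-TZVP//B3LYP-D3(BJ)/def2-SVP in the gas phase on the substituted carbon at oxygen path, -49.1 kcal/mol, is higher than that on the substituted carbon at carbon path, -51.7 kcal/mol. One more comparison remains, from the method that supplied the geometries: the barrier in electronic energy above the separated molecules at B3LYP-D3(BJ)/def2-SVP in the gas phase on the substituted carbon at carbon path, 5.7 kcal/mol, is lower than that on the substituted carbon at oxygen path, 7.7 kcal/mol.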